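How high is the barrier of this step, and which of the several numbers quoted for it is the real one?

Look first at what the drawing puts on and beside the reacting atoms: `CS(=O)(=O)[C:2]([CH:6]=[CH2:4])=[CH2:8].CCOC(=O)[C:5]#[CH:9]>>CCOC(=O)[C:5]1=[CH:9][CH2:4][CH:6]=[C:2](S(C)(=O)=O)[CH2:8]1`. In the first molecule C2 bears the methylsulfonyl group and is joined directly to the methylene end C8, while C6 links C2 to the other methylene end, C4. In the second molecule C5 bears the ethyl ester group, and C9 is the alkyne carbon that carries a hydrogen. Reading across the arrow, C4-C9 forms and C8-C5 forms. C6-C2 rises to a double bond, C4-C6 and C2-C8 each drop to a single bond, and C9-C5 drops to a double bond. A six-membered ring closes.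

The step drawn here, read from left to right, is a Diels-Alder reaction with an alkyne as the dienophile.

Turning an acyl group about its bond to the alkyne carbon can give more than one saddle point, and only one of them is given here, so its barrier is not shown to be the lowest; in a check of twelve reactions of ester and ketone alkynes (b3lyp-d3bj with def2-svp, three starts each, one group turned) two or three were found, the next about as high as the lowest on ten.

Take next the forecast made from the structures alone. The forecaster reasoned that the groups on both partners would withdraw electrons, and that the sulfonyl group would slow the reaction. It argued that the alkyne would have to bend, and that the activated ester would help on the other side. The forecaster concluded that the barrier would be that of an activated but mismatched pair. The forecaster reasoned that relief of the triple bond would make the step strongly downhill.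

Now we need a convention for the numbers. Energies are given in electronic energy at ωB97M-V/def2-TZVP//B3LYP-D3(BJ)/def2-SVP in the gas phase and a barrier is counted from the separated molecules, unless something else is named. On that footing the calculation arrives at a barrier that comes to 13.0 kcal/mol above the separated molecules, in electronic energy at ωB97M-V/def2-TZVP//B3LYP-D3(BJ)/def2-SVP in the gas phase. The blind forecast of 24.0 kcal/mol for the barrier in electronic energy above the separated molecules at ωB97M-V/def2-TZVP//B3LYP-D3(BJ)/def2-SVP in the gas phase turned out 11.0 kcal/mol too high.

Every barrier from here on belongs to the same saddle point, read as a different kind of energy. Zero-point energy is the vibrational energy that a molecule keeps even in its lowest vibrational state. With that term included, the saddle point stands at a barrier that comes to 14.3 kcal/mol above the separated molecules, in electronic energy with zero-point energy at ωB97M-V/def2-TZVP//B3LYP-D3(BJ)/def2-SVP in the gas phase. Going from electronic energy to electronic energy with zero-point energy at B3LYP-D3(BJ)/def2-SVP in the gas phase raises the barrier, counted from the separated molecules, by 1.3 kcal/mol.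

Enthalpy is the next kind, and it gives a barrier that comes to 13.7 kcal/mol above the separated molecules, in enthalpy at ωB97M-V/def2-TZVP//B3LYP-D3(BJ)/def2-SVP in the gas phase. Going from electronic energy to enthalpy at B3LYP-D3(BJ)/def2-SVP in the gas phase moves the barrier, counted from the separated molecules, by 0.7 kcal/mol: the two values count as about the same.

Then comes the step to free energy, where the harmonic treatment gives a barrier that comes to 28.2 kcal/mol above the separated molecules, in free energy (harmonic, 1 atm) at ωB97M-V/def2-TZVP//B3LYP-D3(BJ)/def2-SVP in the gas phase. Going from electronic energy to free energy (harmonic, 1 atm) at B3LYP-D3(BJ)/def2-SVP in the gas phase raises the barrier, counted from the separated molecules, by 15.2 kcal/mol. Handling the low modes after Grimme gives a barrier that comes to 28.8 kcal/mol above the separated molecules, in free energy (low modes after Grimme, 1 atm) at ωB97M-V/def2-TZVP//B3LYP-D3(BJ)/def2-SVP in the gas phase.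

The standard state is the last choice on our way. With the harmonic treatment, the other standard state yields a barrier that comes to 26.3 kcal/mol above the separated molecules, in free energy (harmonic, 1 M) at ωB97M-V/def2-TZVP//B3LYP-D3(BJ)/def2-SVP in the gas phase. With Grimme's low modes, it yields a barrier that comes to 26.9 kcal/mol above the separated molecules, in free energy (low modes after Grimme, 1 M) at ωB97M-V/def2-TZVP//B3LYP-D3(BJ)/def2-SVP in the gas phase.

And where does the step lead? The step delivers a reaction energy that comes to -74.5 kcal/mol between the separate, relaxed molecules of the two sides, in electronic energy at ωB97M-V/def2-TZVP//B3LYP-D3(BJ)/def2-SVP in the gas phase. The blind forecast of -51.0 kcal/mol for the reaction energy in electronic energy between the separate, relaxed molecules of the two sides at ωB97M-V/def2-TZVP//B3LYP-D3(BJ)/def2-SVP in the gas phase turned out 23.5 kcal/mol too high. The path shows a reaction energy that comes to -68.1 kcal/mol between the minima at the two ends of the path, in electronic energy at ωB97M-V/def2-TZVP//B3LYP-D3(BJ)/def2-SVP in the gas phase. The optimisation itself yields a reaction energy that comes to -67.5 kcal/mol between the minima at the two ends of the path, in electronic energy at B3LYP-D3(BJ)/def2-SVP in the gas phase.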